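Which atoms make up the ring in which the bonds change? Read the step as drawn: `CO[c:7]1o[cH:5][cH:2][cH:1]1.Clc1cccc(C[CH:9]=[O:3])c1>>CO[C@@:7]12O[C@@H:5]([CH:2]=[CH:1]1)[C@H:9](Cc1cccc(Cl)c1)[O:3]2`. As drawn, from left to right, this step is a hetero-Diels-Alder reaction of a diene with a heterodienophile. The methoxy group stands on C7, and in the second reactant C9 and O3 share a carbon-oxygen double bond. At the transition state the reacting atoms form a ring of six atoms, C5, C2, C1, C7, O3 and C9, and the transition state is exo. As drawn, C5-C9 forms and C7-O3 forms. C9-O3 drops to a single bond, C5-C2 drops to a single bond, C1-C7 drops to a single bond, and C2-C1 rises to a double bond.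

Where do the structures behind any energy come from? The saddle point and the minima on both sides were optimised at B3LYP-D3(BJ)/def2-SVP, and every other level used for this step is a single point on those structures. What has to be known, then? How high is the barrier at the level of the geometry, what does each single point give, and how far apart do those numbers stand?

Here the level is B3LYP-D3(BJ)/def2-SVP in the gas phase, energies are told in electronic energy and a barrier is measured from the separated molecules, save where something else is named. For the structures as optimised, the calculation gives a barrier of 9.5 kcal/mol above the separated molecules, in electronic energy at B3LYP-D3(BJ)/def2-SVP in the gas phase. The first single point returns a barrier of 10.8 kcal/mol above the separated molecules, in electronic energy at M06-2X/6-31G(d)//B3LYP-D3(BJ)/def2-SVP in the gas phase. The second keeps the basis set of the geometry and brings a new functional, with a barrier of 11.4 kcal/mol above the separated molecules, in electronic energy at ωB97X-D/def2-SVP//B3LYP-D3(BJ)/def2-SVP in the gas phase. Keeping that functional and changing the basis set, the saddle point comes out with a barrier of 16.1 kcal/mol above the separated molecules, in electronic energy at ωB97X-D/def2-TZVP//B3LYP-D3(BJ)/def2-SVP in the gas phase. A third basis set with the same functional yields a barrier of 13.4 kcal/mol above the separated molecules, in electronic energy at ωB97X-D/6-311+G(d,p)//B3LYP-D3(BJ)/def2-SVP in the gas phase.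

And the far end of the path? The product is `CO[C@]12C=C[C@H](O1)[C@H](Cc1cccc(Cl)c1)O2`. Its balance against the reactants starts from a reaction energy of -4.2 kcal/mol between the separate, relaxed molecules of the two sides, in electronic energy at B3LYP-D3(BJ)/def2-SVP in the gas phase. The single points, in the same order, begin with a reaction energy of -11.1 kcal/mol between the separate, relaxed molecules of the two sides, in electronic energy at M06-2X/6-31G(d)//B3LYP-D3(BJ)/def2-SVP in the gas phase. Next stands a reaction energy of -8.3 kcal/mol between the separate, relaxed molecules of the two sides, in electronic energy at ωB97X-D/def2-SVP//B3LYP-D3(BJ)/def2-SVP in the gas phase. Then comes a reaction energy of -2.7 kcal/mol between the separate, relaxed molecules of the two sides, in electronic energy at ωB97X-D/def2-TZVP//B3LYP-D3(BJ)/def2-SVP in the gas phase. The remaining one is a reaction energy of -5.0 kcal/mol between the separate, relaxed molecules of the two sides, in electronic energy at ωB97X-D/6-311+G(d,p)//B3LYP-D3(BJ)/def2-SVP in the gas phase.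

How far does each single point stand from the barrier of the geometry's own level? Taking the same order once more, in electronic energy in the gas phase, the change from B3LYP-D3(BJ)/def2-SVP to M06-2X/6-31G(d)//B3LYP-D3(BJ)/def2-SVP raises the barrier, counted from the separated molecules, by 1.3 kcal/mol. On the shared basis set, in electronic energy in the gas phase, the change from B3LYP-D3(BJ)/def2-SVP to ωB97X-D/def2-SVP//B3LYP-D3(BJ)/def2-SVP raises the barrier, counted from the separated molecules, by 1.9 kcal/mol. With the next basis set, in electronic energy in the gas phase, the change from B3LYP-D3(BJ)/def2-SVP to ωB97X-D/def2-TZVP//B3LYP-D3(BJ)/def2-SVP raises the barrier, counted from the separated molecules, by 6.6 kcal/mol. Finally, in electronic energy in the gas phase, the change from B3LYP-D3(BJ)/def2-SVP to ωB97X-D/6-311+G(d,p)//B3LYP-D3(BJ)/def2-SVP raises the barrier, counted from the separated molecules, by 3.9 kcal/mol.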